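State how high the barrier of the step `CC[N:1]=[N+:9]=[N-:5].N#C[C:8](C#N)=[CH2:6]>>CC[N:1]1[N:9]=[N:5][C:8](C#N)(C#N)[CH2:6]1` is, and what becomes of that number when the kind of energy, the level and the medium are changed.

N1-C6 and N5-C8 are the two bonds to be made, and no bond is drawn as breaking outright. N1-N9 drops to a single bond, and C6-C8 drops to a single bond. The nitrogen N1 bears the ethyl group and joins the methylene end C6, while the terminal nitrogen N5 joins C8, which carries both cyano groups. In the product, N1, N9, N5, C8 and C6 make up a five-membered ring. As drawn, from left to right, this step is a 1,3-dipolar cycloaddition of an azide to an alkene.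

What has to be settled is plain. How high does the saddle point stand above the two separated molecules? Does that height stay one number from one kind of energy to the next? What do other levels give on the same structures, and what does a continuum medium do?

Unless something else is named, barriers are counted from the separated molecules and given in electronic energy, in the gas phase, at ωB97M-V/def2-TZVP//B3LYP-D3(BJ)/def2-SVP. The bare electronic energy yields a barrier of 12.1 kcal/mol above the separated molecules, in electronic energy at ωB97M-V/def2-TZVP//B3LYP-D3(BJ)/def2-SVP in the gas phase. Zero-point energy comes in next, and the saddle point then has a barrier of 13.2 kcal/mol above the separated molecules, in electronic energy with zero-point energy at ωB97M-V/def2-TZVP//B3LYP-D3(BJ)/def2-SVP in the gas phase. Enthalpy is the following kind, with a barrier of 12.7 kcal/mol above the separated molecules, in enthalpy at ωB97M-V/def2-TZVP//B3LYP-D3(BJ)/def2-SVP in the gas phase. The step to free energy brings a barrier of 25.2 kcal/mol above the separated molecules, in free energy (harmonic, 1 atm) at ωB97M-V/def2-TZVP//B3LYP-D3(BJ)/def2-SVP in the gas phase.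

The soft vibrations are the next thing to treat. The treatment of low modes after Grimme gives each vibration an entropy between that of a harmonic oscillator and that of a free rotor, closer to the rotor the softer the vibration, while zero-point energy and enthalpy stay harmonic. With that treatment the calculation arrives at a barrier of 25.8 kcal/mol above the separated molecules, in free energy (low modes after Grimme, 1 atm) at ωB97M-V/def2-TZVP//B3LYP-D3(BJ)/def2-SVP in the gas phase.

The standard state is the remaining choice. Harmonic free energy at the other standard state comes to a barrier of 23.3 kcal/mol above the separated molecules, in free energy (harmonic, 1 M) at ωB97M-V/def2-TZVP//B3LYP-D3(BJ)/def2-SVP in the gas phase. With the low modes after Grimme as well, the answer is a barrier of 23.9 kcal/mol above the separated molecules, in free energy (low modes after Grimme, 1 M) at ωB97M-V/def2-TZVP//B3LYP-D3(BJ)/def2-SVP in the gas phase.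

Now the structures stay as they are and the method of the energy changes. One set of structures, the saddle point and the minima on both sides as optimised at B3LYP-D3(BJ)/def2-SVP, gives a barrier in electronic energy above the separated molecules in the gas phase of 7.4 kcal/mol at B3LYP-D3(BJ)/def2-SVP, 13.4 kcal/mol at M06-2X/def2-TZVP, 5.8 kcal/mol at PBE0-D3(BJ)/def2-SVP, 9.5 kcal/mol at ωB97X-D/def2-SVP and 12.1 kcal/mol at ωB97M-V/def2-TZVP. Taken one by one, going from B3LYP-D3(BJ)/def2-SVP to M06-2X/def2-TZVP//B3LYP-D3(BJ)/def2-SVP, in electronic energy in the gas phase, raises the barrier, counted from the separated molecules, by 6.0 kcal/mol. In the second comparison, going from B3LYP-D3(BJ)/def2-SVP to PBE0-D3(BJ)/def2-SVP//B3LYP-D3(BJ)/def2-SVP, in electronic energy in the gas phase, lowers the barrier, counted from the separated molecules, by 1.6 kcal/mol. In the third, going from B3LYP-D3(BJ)/def2-SVP to ωB97X-D/def2-SVP//B3LYP-D3(BJ)/def2-SVP, in electronic energy in the gas phase, raises the barrier, counted from the separated molecules, by 2.1 kcal/mol.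

The continuum media come last. Going from the gas phase to a conductor-like polarizable continuum model of toluene at B3LYP-D3(BJ)/def2-SVP, in electronic energy, lowers the barrier, counted from the separated molecules, by 1.4 kcal/mol, and going from the gas phase to the SMD (solvation model based on density) continuum model of toluene at B3LYP-D3(BJ)/def2-SVP, in electronic energy, lowers the barrier, counted from the separated molecules, by 2.2 kcal/mol. Going from the gas phase to a conductor-like polarizable continuum model of acetonitrile at B3LYP-D3(BJ)/def2-SVP, in electronic energy, lowers the barrier, counted from the separated molecules, by 2.8 kcal/mol, and going from the gas phase to the SMD (solvation model based on density) continuum model of acetonitrile at B3LYP-D3(BJ)/def2-SVP, in electronic energy, lowers the barrier, counted from the separated molecules, by 3.8 kcal/mol.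

Where does the step lead? The step shows a reaction energy that comes to -12.6 kcal/mol between the minima at the two ends of the path, in electronic energy at B3LYP-D3(BJ)/def2-SVP in the gas phase. The same step shows a reaction energy that comes to -18.4 kcal/mol between the minima at the two ends of the path, in electronic energy at ωB97M-V/def2-TZVP//B3LYP-D3(BJ)/def2-SVP in the gas phase.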